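What can be read off the drawings before any energy is known? Take `O=[C:5]1[CH:2]=[CH:9][C@H:4]1Cc1ccccc1` and `C[Si](C)(C)O[C@@H:4]1[CH:9]=[CH:2][C:5]1=O`: each holds a four-membered ring with one carbonyl group. The two molecules differ in a single group, the one on C4, which is benzyl in one member and trimethylsiloxy in the other. Which bonds have to change? The benzyl member is drawn as `O=[C:5]1[CH:2]=[CH:9][C@H:4]1Cc1ccccc1>>O=[C:5]=[CH:2]/[CH:9]=[CH:4]\Cc1ccccc1`, and the trimethylsiloxy member is drawn with the same changes on the same labels. C5-C4 breaks and the ring opens. C2-C9 drops to a single bond, while C9-C4 and C5-C2 each rise to a double bond. The varied group therefore sits on an atom that loses a bond, which puts it directly on the reacting atoms.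

What should such a group do to the barrier? The forecaster reasoned that each group would have to turn inward, toward the ketene, as the ring opened. It thought a plain alkyl fragment like benzyl would add only a little to the barrier of a bare ring. The forecaster expected the oxygen lone pairs of the siloxy group to push into the breaking bond and to repel it. It concluded that the trimethylsiloxy member would have the higher barrier by a clear gap.

Energies are given in electronic energy at ωB97M-V/def2-TZVP//B3LYP-D3(BJ)/def2-SVP in the gas phase, unless something else is named, and a barrier is counted from the reactant at its lowest located minimum. On the order of the two members, the blind forecast that the benzyl member would have the lower barrier holds: the barrier in electronic energy above the reactant at its lowest located minimum at ωB97M-V/def2-TZVP//B3LYP-D3(BJ)/def2-SVP in the gas phase for the trimethylsiloxy member, 37.8 kcal/mol, is higher than that for the benzyl member, 32.0 kcal/mol. The blind forecast of 5.0 kcal/mol for the gap by which the benzyl member would lie below the other, both barriers taken in electronic energy above the reactant at its lowest located minimum at ωB97M-V/def2-TZVP//B3LYP-D3(BJ)/def2-SVP in the gas phase, came out 0.8 kcal/mol too small, which counts as a hit. For the swap of the group on C4, the barrier in electronic energy above the reactant at its lowest located minimum at ωB97M-V/def2-TZVP//B3LYP-D3(BJ)/def2-SVP in the gas phase of the benzyl member lies 5.8 kcal/mol below that of the trimethylsiloxy member.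

Two barriers alone leave the saddle points unexamined, so what has to be known next? The bond orders are of Wiberg's kind, in the IAO basis, at B3LYP-D3(BJ)/def2-SVP. The bond to ask about is C5-C4, the one that ends at the varied atom. How far has it gone in each member? The share of its change in bond order that C5-C4 has made at the transition state of the trimethylsiloxy member, 56%, and that at the transition state of the benzyl member, 58%, are about the same.

And where does each saddle point stand on its path? The transition state is central in both members.

A sceptic would also want to know where the step ends. In the calculation, the reaction energy in electronic energy between the separate, relaxed molecules of the two sides at ωB97M-V/def2-TZVP//B3LYP-D3(BJ)/def2-SVP in the gas phase for the trimethylsiloxy member, -7.2 kcal/mol, is lower than that for the benzyl member, -2.2 kcal/mol.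

One question remains: what do the two members show at the level of the geometries themselves? There, the barrier in electronic energy above the reactant at its lowest located minimum at B3LYP-D3(BJ)/def2-SVP in the gas phase for the benzyl member, 29.2 kcal/mol, is lower than that for the trimethylsiloxy member, 34.1 kcal/mol.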